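`C1CC(C1)Nc1n[c:1]([Cl:8])c2n(c1=O)[C@H](C(=O)NCc1ccc(cc1)/C(N)=N/[H])C[C@@]2(C)C(NC)=O.C([NH2:3])CC`

The substrate bears chlorine Cl8 on C1, a carbon of a six-membered ring that also carries a ring carbonyl group and a cyclobutylamino group. C1 is bonded to a ring nitrogen on one side and, on the other, to a carbon shared with a fused five-membered ring. The propylamine brings N3, a primary amine nitrogen with two hydrogens. The reaction as drawn is `C1CC(C1)Nc1n[c:1]([Cl:8])c2n(c1=O)[C@H](C(=O)NCc1ccc(cc1)/C(N)=N/[H])C[C@@]2(C)C(NC)=O.C([NH2:3])CC>>c12[c:1]([NH2+:3]CCC)nc(NC3CCC3)c(=O)n2[C@@H](C[C@@]1(C)C(NC)=O)C(=O)NCc1ccc(cc1)/C(N)=N/[H].[Cl-:8]`. In kind, the step is an attack of a neutral amine on a heteroaryl carbon that bears chlorine. In this step C1-N3 forms and C1-Cl8 breaks; the product side shows a positively charged N3 on C1 beside a chloride ion.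

How high is the barrier of this step, and what does such a number stand for? Which kind of energy lies behind it, and from which zero is it counted? As a convention, the scale is gas-phase electronic energy, from the separate molecules, if nothing else is said. The neural network potential OrbMol v2 yielded both geometries and energies. The attack of N3 on C1 meets a 26.8 kcal/mol barrier, in electronic energy, above the isolated molecules. The path started from one starting conformer.

What becomes of this number once the bare electronic energy gives way to a thermal quantity? Free energy (low modes after Grimme, 298 K, 1 atm) instead of electronic energy raises the barrier from the separated molecules by 14.7 kcal/mol. The step then shows a 41.5 kcal/mol barrier, in free energy, above the separate molecules. The treatment of low modes after Grimme places the entropy of each vibration between that of a harmonic oscillator and that of a free rotor, nearer the rotor the softer the vibration, while zero-point energy and enthalpy stay harmonic.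

A further question concerns the zero of the count: are the two partners apart, or joined in one minimum? The saddle point also carries a 37.5 kcal/mol barrier, in electronic energy, above the two partners' complex. From the complex of the two partners the electronic barrier is 10.7 kcal/mol higher than from the separate molecules. The same saddle point carries a 38.6 kcal/mol barrier, in free energy, above the two partners' complex.

The step has a -13.1 kcal/mol reaction energy, in electronic energy, from one end of the path to the other, with the products still together as an ion pair (a count that starts at the reactant complex). The potential was trained to match ωB97M-V with def2-TZVPD. To match DFT on like steps, the energy of the saddle point was lowered by three tenths of a kcal/mol. The drawing leaves out a hydrogen bond from a hydrogen on nitrogen of the propylamine to a carbonyl oxygen of the substrate, present at the saddle point.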